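One position varies in this series: the group on the methylene carbon of the aldehyde, and the groups tried there are ethoxy, 4-bromophenyl, fluoro and pentafluorophenyl. The four aldehydes are `CCOCC=O`, `O=CCc1ccc(Br)cc1`, `O=CCF` and `O=CCc1c(F)c(F)c(F)c(F)c1F`, and each of them meets one and the same partner, `COc1ccco1`. The ring of that partner holds four carbons and one oxygen, with a methoxy group on one of the carbons bonded to the oxygen. For the ethoxy member the reaction as drawn, with labels on the reacting atoms, is `CO[c:7]1o[cH:3][cH:1][cH:2]1.CCOC[CH:4]=[O:5]>>CCOC[C@H:4]1[C@@H:3]2O[C@@:7](OC)([CH:2]=[CH:1]2)[O:5]1`. The other three members carry the same labels on the same atoms. The discussion here stays with these four aldehydes and this one partner.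

Read from the drawing, the two molecules are joined at two places. C3-C4 forms between the ring carbon that bears hydrogen and the aldehyde carbon, and C7-O5 forms between the ring carbon that bears the methoxy group and the aldehyde oxygen. Within the molecules, C4-O5 drops to a single bond, C3-C1 drops to a single bond, C2-C7 drops to a single bond, and C1-C2 rises to a double bond. The drawn product of the ethoxy member is `CCOC[C@@H:4]1[O:5][C@:7]2(OC)[CH:2]=[CH:1][C@H:3]1O2`. In it, C3 and C7 are linked by three bridges: the ring oxygen, the pair C1 and C2, and the pair C4 and O5. C7 ends up bonded to three oxygens, those of the methoxy group, the ring and O5. At the transition state the reacting atoms form a ring of six atoms in each member.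

What differs between the members lies outside this set of atoms. The varied group stands on the methylene carbon bonded to C4, and that methylene carbon carries no label. None of C1, C2, C3, C4, O5 and C7 bears the group directly. As drawn, the four fall into two kinds. In the ethoxy and fluoro members a heteroatom is bonded to the methylene carbon: the oxygen of the ethoxy group, or fluorine. In the 4-bromophenyl and pentafluorophenyl members a carbon of a six-membered ring is bonded to it. That ring bears bromine at the position across from the methylene attachment in the one case, and fluorine on each of its five remaining carbons in the other.

Several questions stay open from the drawings. How high is the barrier in each member? Which other quantities change from member to member beside it? What do the transition states look like?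

Unless the sentence names something else, read every energy as electronic energy at ωB97M-V/def2-TZVP on geometries from B3LYP-D3(BJ)/def2-SVP in the gas phase and every barrier as measured from the separated molecules. Taken as neighbours, the barrier in electronic energy above the separated molecules at ωB97M-V/def2-TZVP//B3LYP-D3(BJ)/def2-SVP in the gas phase for the ethoxy member, 12.1 kcal/mol, and that for the 4-bromophenyl member, 12.5 kcal/mol, are about the same. The second comparison sets the two fluorine-bearing groups side by side: the barrier in electronic energy above the separated molecules at ωB97M-V/def2-TZVP//B3LYP-D3(BJ)/def2-SVP in the gas phase for the fluoro member, 10.9 kcal/mol, is lower than that for the pentafluorophenyl member, 13.2 kcal/mol. The calculation then arrives at a range of 2.3 kcal/mol between the lowest and the highest value of the barrier in electronic energy above the separated molecules at ωB97M-V/def2-TZVP//B3LYP-D3(BJ)/def2-SVP in the gas phase in the series. Beside it stands a range of 1.6 kcal/mol between the lowest and the highest value of the barrier in electronic energy above the separated molecules at B3LYP-D3(BJ)/def2-SVP in the gas phase in the series.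

One quantity to set next to the barriers is the reaction energy. Ring closure carries a reaction energy for the ethoxy member of -8.0 kcal/mol in electronic energy between the separate, relaxed molecules of the two sides at ωB97M-V/def2-TZVP//B3LYP-D3(BJ)/def2-SVP in the gas phase and a reaction energy for the 4-bromophenyl member of -7.6 kcal/mol in electronic energy between the separate, relaxed molecules of the two sides at ωB97M-V/def2-TZVP//B3LYP-D3(BJ)/def2-SVP in the gas phase. Next to these stand a reaction energy for the fluoro member of -8.4 kcal/mol in electronic energy between the separate, relaxed molecules of the two sides at ωB97M-V/def2-TZVP//B3LYP-D3(BJ)/def2-SVP in the gas phase and a reaction energy for the pentafluorophenyl member of -7.1 kcal/mol in electronic energy between the separate, relaxed molecules of the two sides at ωB97M-V/def2-TZVP//B3LYP-D3(BJ)/def2-SVP in the gas phase.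

Now the saddle point itself. Charges are IAO charges and bond orders are Wiberg bond orders in the IAO basis, at B3LYP-D3(BJ)/def2-SVP. Each of the two new bonds can be read there as a distance. Which of them has come further in each member? The optimised structures have 1.81 Å for C3-C4 and 2.16 Å for C7-O5 at the transition state of the ethoxy member and 1.78 Å for C3-C4 and 2.19 Å for C7-O5 at the transition state of the 4-bromophenyl member. The remaining two members show 1.81 Å for C3-C4 and 2.16 Å for C7-O5 at the transition state of the fluoro member and 1.80 Å for C3-C4 and 2.16 Å for C7-O5 at the transition state of the pentafluorophenyl member. Read as progress, C3-C4 is further along than C7-O5 at the transition state of the ethoxy member, and at the transition state of the 4-bromophenyl member, C7-O5 is less advanced than C3-C4. In the same way, at the transition state of the fluoro member, C3-C4 is further along than C7-O5, and at the transition state of the pentafluorophenyl member, C7-O5 is less advanced than C3-C4. As to its place on the path, the transition state is central in all four members.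

The charges remain, read member against member. C4 is the reacting atom bonded to the methylene carbon that bears the group. What charge does it carry in each case? The calculation puts 0.14 e on C4 at the transition state of the ethoxy member and 0.15 e on C4 at the transition state of the 4-bromophenyl member. Beside those come 0.13 e on C4 at the transition state of the fluoro member and 0.15 e on C4 at the transition state of the pentafluorophenyl member. The same question goes to O5, the aldehyde oxygen. At that oxygen sit -0.57 e on O5 at the transition state of the ethoxy member and -0.59 e on O5 at the transition state of the 4-bromophenyl member. The set closes with -0.57 e on O5 at the transition state of the fluoro member and -0.57 e on O5 at the transition state of the pentafluorophenyl member.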